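The groups around the reacting atoms can be read straight off the drawing: `C[C:3]1=[C:5]([N+](=O)[O-])[CH2:2][S:7](=O)(=O)[CH2:6]1>>C[C:3]([C:5]([N+](=O)[O-])=[CH2:2])=[CH2:6].O=[S:7]=O`. The step drawn here, read from left to right, is a cheletropic loss of sulfur dioxide from a 3-sulfolene to a diene. The starting material, `C[C:3]1=[C:5]([N+](=O)[O-])[CH2:2][S:7](=O)(=O)[CH2:6]1`, is a five-membered ring of four carbons and one sulfur. S7 carries two oxygens, each drawn with a double bond, and in the ring it is bonded to two methylene carbons, C2 and C6. Each of those carbons carries two hydrogens and has no group of its own. The other two ring carbons, C3 and C5, are joined by the one carbon-carbon double bond of the ring, and neither carries a hydrogen. C5 bears a nitro group, drawn with a positive nitrogen and a negative oxygen, and its ring neighbour on the other side is C2. C3 bears a methyl group, and its ring neighbour on the other side is C6. The two sides of the ring are therefore different: one methylene carbon sits next to the carbon with the nitro group, the other next to the carbon with the methyl group. Two bonds break, C2-S7 and C6-S7, and S7 leaves with its two oxygens as `O=S=O`. No bond forms between atoms that were not already joined. C2-C5 rises to a double bond, C3-C6 rises to a double bond, and C5-C3 drops to a single bond. What is new in the diene `[CH2:6]=[C:3](C)[C:5](=[CH2:2])[N+](=O)[O-]` is an open chain of four carbons with a methylene end at C2 and another at C6. Geometries from B3LYP-D3(BJ)/def2-SVP; on them electronic energies in the gas phase, barriers from the reactant at its lowest located minimum. This step's barrier reads 32.8 kcal/mol at M06-2X/def2-TZVP and 35.0 kcal/mol at ωB97M-V/def2-TZVP, a move by +2.2 kcal/mol. The class's own record, 477 steps computed alike: a median move of +2.1 kcal/mol, eight of ten from +1.7 kcal/mol to +2.7 kcal/mol: this step lies inside that span. What to allow for on a next step of this class computed alike: 0.6 kcal/mol around the barrier at M06-2X/def2-TZVP with the class's median added, as in eight of ten or more of these steps. This step's own sum, 34.9 kcal/mol, misses its barrier at ωB97M-V/def2-TZVP by 0.1 kcal/mol: within the allowance.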